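The bonds change in a ring of six atoms at the saddle point of `CS/[CH:2]=[CH:8]/[CH:5]=[CH2:4].c1cc(C[CH:9]=[O:7])co1>>CS[C@@H:2]1[CH:8]=[CH:5][CH2:4][O:7][C@H:9]1Cc1ccoc1`: C2, C8, C5, C4, O7 and C9. Let us read the left side on the board. C2 carries the sulfur of the methylthio group and is joined to C8 by a double bond. C5 and C4 make up the second double bond, with C4 as a methylene end. The partner is an aldehyde: C9 is double-bonded to O7 and carries a methylene group that leads on to a furan ring.

Now the right side. Two bonds form: C2-C9 forms, and C4-O7 closes the new ring. C8-C5 rises to a double bond. C2-C8 drops to a single bond, C5-C4 drops to a single bond, and C9-O7 drops to a single bond. The step drawn here, read from left to right, is a hetero-Diels-Alder reaction of a diene with a heterodienophile. The transition state of this step is exo.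

We have the saddle point and the minima on both sides optimised at B3LYP-D3(BJ)/def2-SVP, and each other level is a single point on those structures. How high is the barrier at the level of the geometry? What do B3LYP/def2-SVP and ωB97X-D/6-311+G(d,p) give for this saddle point? And how large is the gap from each of them to the geometry's own level?

Unless something else is named, barriers are counted from the separated molecules and given in electronic energy, in the gas phase, at B3LYP-D3(BJ)/def2-SVP. For the step on the board, the calculation arrives at a barrier that comes to 19.6 kcal/mol in electronic energy above the separated molecules at B3LYP-D3(BJ)/def2-SVP in the gas phase. Keeping the structures, we write down a barrier that comes to 32.0 kcal/mol in electronic energy above the separated molecules at B3LYP/def2-SVP//B3LYP-D3(BJ)/def2-SVP in the gas phase. The third entry on the board is a barrier that comes to 25.4 kcal/mol in electronic energy above the separated molecules at ωB97X-D/6-311+G(d,p)//B3LYP-D3(BJ)/def2-SVP in the gas phase.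

Now the other end of the path, the product against the two reactants. Here the calculation has a -26.2 kcal/mol reaction energy in electronic energy between the separate, relaxed molecules of the two sides at B3LYP-D3(BJ)/def2-SVP in the gas phase. Next to it we note a -15.8 kcal/mol reaction energy in electronic energy between the separate, relaxed molecules of the two sides at B3LYP/def2-SVP//B3LYP-D3(BJ)/def2-SVP in the gas phase. The third entry in this column is a -27.3 kcal/mol reaction energy in electronic energy between the separate, relaxed molecules of the two sides at ωB97X-D/6-311+G(d,p)//B3LYP-D3(BJ)/def2-SVP in the gas phase.

Let us return to the barriers and set each one against that of the geometry's own level. From B3LYP-D3(BJ)/def2-SVP to B3LYP/def2-SVP//B3LYP-D3(BJ)/def2-SVP the barrier, counted from the separated molecules, rises by 12.4 kcal/mol; both barriers are in electronic energy in the gas phase. And for the remaining level, from B3LYP-D3(BJ)/def2-SVP to ωB97X-D/6-311+G(d,p)//B3LYP-D3(BJ)/def2-SVP the barrier, counted from the separated molecules, rises by 5.8 kcal/mol; both barriers are in electronic energy in the gas phase.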